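Bonds to make and break, by label, in `C[Si](C)(C)C[C@@H:5]1[CH:7]=[CH:8][S:6]1>>C[Si](C)(C)C/[CH:5]=[CH:7]/[CH:8]=[S:6]`: S6-C5 breaks, S6-C8 rises to a double bond, C7-C5 rises to a double bond, and C8-C7 drops to a single bond. The step drawn here, read from left to right, is a four-electron ring opening of a 2H-thiete. Note to self on the reactant: a four-membered ring of S6, C5, C7 and C8, with C7 and C8 as its two alkene carbons. S6 is bonded to C5 and C8 and carries no substituent. C5 is the ring's one saturated carbon and a stereocentre; it bears one hydrogen and a trimethylsilylmethyl group. C7 and C8 carry one hydrogen each. The product is an open chain, a thioaldehyde with S6 at the end on C8. Its C5-C7 double bond is drawn trans, and C5 is no stereocentre there. Every structure stays as optimised in the gas phase; a solvent model changes the energy alone; barriers are told in electronic energy, at B3LYP-D3(BJ)/def2-SVP; as its zero a barrier has the reactant at its lowest located minimum. This step's barrier stands at 13.2 kcal/mol in the gas phase and at 12.7 kcal/mol in a conductor-like polarizable continuum model of toluene: a change of -0.5 kcal/mol. With 106 steps of this class counted, the shifts centre on a median of -0.6 kcal/mol, with eight of ten inside -1.1 kcal/mol to -0.1 kcal/mol; this step belongs to those counted and lies within that span. If a further step of this class is in question, the estimate of the barrier in the conductor-like model of toluene is the value in the gas phase less 0.6 kcal/mol, the margin being 0.5 kcal/mol, the span's greatest distance from the median; what the margin covers is the shift's spread among the counted steps, not a model's error; at 0.5 kcal/mol the margin is over half of the median's 0.6 kcal/mol: the rule says which way the barrier shifts rather than how far. Carried out on this step, the rule gives 13.2 kcal/mol less 0.6 kcal/mol, that is 12.6 kcal/mol; in the conductor-like model of toluene the calculation finds 12.7 kcal/mol, a distance of 0.1 kcal/mol, inside the margin; with nothing taken off the gap would be 0.5 kcal/mol.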